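`CC(=O)OC[C:7]1=[CH:6][C@H:4](C)[S:9](=O)(=O)[CH2:8]1`

Draw the two starting materials and the ring is the same in both: five atoms, with S9 flanked by C4, which bears a methyl group, and by the methylene C8, and with a double bond between C6 and C7. One member, `CC(=O)OC[C:7]1=[CH:6][C@H:4](C)[S:9](=O)(=O)[CH2:8]1`, carries acetoxymethyl on C7. The other, `C[C@@H:4]1[CH:6]=[C:7](c2ccccn2)[CH2:8][S:9]1(=O)=O`, carries 2-pyridyl at that position. Two bonds break, C4-S9 and C8-S9, and sulfur dioxide leaves. C4-C6 and C7-C8 each rise to a double bond, while C6-C7 drops to a single bond. The one change therefore sits on C7, an atom with no bond to sulfur, right next to C8, which has one.

The forecaster reasoned that a flat 2-pyridyl ring would conjugate with the system developing over the four ring carbons. It reasoned that the ring was already conjugated in the reactant and that only the extra conjugation at the transition state would count. The forecaster thought the saturated methylene of the acetoxymethyl group would block conjugation and give no strong polar help. The forecaster judged that effects at this position would be damped. The forecaster expected the 2-pyridyl member to have the lower barrier by a slight gap.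

Energies are given in electronic energy at ωB97M-V/def2-TZVP//B3LYP-D3(BJ)/def2-SVP in the gas phase, unless something else is named, and a barrier is counted from the reactant at its lowest located minimum. The direction comes up at once: the blind forecast that the 2-pyridyl member would have the lower barrier does not hold: the barrier in electronic energy above the reactant at its lowest located minimum at ωB97M-V/def2-TZVP//B3LYP-D3(BJ)/def2-SVP in the gas phase for the 2-pyridyl member, 33.6 kcal/mol, is higher than that for the acetoxymethyl member, 30.7 kcal/mol. The blind forecast of 1.5 kcal/mol for the gap by which the 2-pyridyl member would lie below the other, both barriers taken in electronic energy above the reactant at its lowest located minimum at ωB97M-V/def2-TZVP//B3LYP-D3(BJ)/def2-SVP in the gas phase, came out 4.4 kcal/mol too large. The barrier in electronic energy above the reactant at its lowest located minimum at ωB97M-V/def2-TZVP//B3LYP-D3(BJ)/def2-SVP in the gas phase of the 2-pyridyl member lies 2.9 kcal/mol above that of the acetoxymethyl member.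

Now the transition states, one bond at a time. The group on C7 stands next to C8, and the bond to ask about next is C8-S9. C8-S9 at the transition state of the 2-pyridyl member, 2.12 Å, is shorter than that bond at the transition state of the acetoxymethyl member, 2.22 Å. The other breaking bond sits across the ring, at C4. There, C4-S9 at the transition state of the 2-pyridyl member, 2.50 Å, is longer than that bond at the transition state of the acetoxymethyl member, 2.40 Å. Taking each member on its own, C4-S9 at the transition state of the acetoxymethyl member, 2.40 Å, is longer than C8-S9, 2.22 Å, and C8-S9 at the transition state of the 2-pyridyl member, 2.12 Å, is shorter than C4-S9, 2.50 Å.

Bond orders are Wiberg bond orders in the IAO basis, at B3LYP-D3(BJ)/def2-SVP. For the 2-pyridyl member, C4-S9 is further along than C8-S9 at the transition state of the 2-pyridyl member. How evenly do the two bonds go in each structure? The synchronicity at the transition state of the 2-pyridyl member, 0.77, is smaller than that at the transition state of the acetoxymethyl member, 0.87. The mean share of their change in bond order that the two breaking bonds have made at the transition state of the acetoxymethyl member, 54%, and that at the transition state of the 2-pyridyl member, 53%, are about the same, and the transition state is central in both members.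

The step ends at the diene and sulfur dioxide, and the reaction energy in electronic energy between the separate, relaxed molecules of the two sides at ωB97M-V/def2-TZVP//B3LYP-D3(BJ)/def2-SVP in the gas phase for the 2-pyridyl member, 20.8 kcal/mol, is higher than that for the acetoxymethyl member, 17.7 kcal/mol.

Does the C8-S9 distance at the transition state go along with the barrier here?

In this pair the lower barrier in electronic energy above the reactant at its lowest located minimum at ωB97M-V/def2-TZVP//B3LYP-D3(BJ)/def2-SVP in the gas phase goes with the longer C8-S9 distance at the transition state.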